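Trifluoromethyl groups sit on both alkyne carbons and a methoxymethyl group sits on the sulfine carbon in `COC/[CH:9]=[S+:2]/[O-:6].FC(F)(F)[C:1]#[C:5]C(F)(F)F>>COC[C@H:9]1[S:2][O:6][C:5](C(F)(F)F)=[C:1]1C(F)(F)F`. As drawn, from left to right, this step is a 1,3-dipolar cycloaddition of a sulfine (a thiocarbonyl oxide) to an alkyne.

What does the sulfine bring to the step? Its three-atom chain runs C9, S2, O6. C9 bears one hydrogen and the methoxymethyl group, and it is drawn doubly bonded to S2. S2 carries a formal positive charge and O6 a formal negative charge, with a single bond drawn between them. The ether oxygen of the side chain stands one carbon away from C9 and takes no part in the bonds that change.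

What does the alkyne bring? C1 and C5 are joined by a triple bond, and each bears one trifluoromethyl group. The two halves of this molecule are identical as drawn.

Which bonds change? Two bonds form: C9-C1 and O6-C5. They join the two ends of the sulfine chain to the two alkyne carbons. C9-S2 drops to a single bond. C1-C5, a triple bond in the reactant, is drawn as a double bond in the product.

What do the reacting atoms form at the saddle point? They form a ring of five atoms.

What is new in the product? A ring runs through C9, S2, O6, C5 and C1, and S2 and O6 carry no formal charge. C9 is a stereocentre bearing hydrogen, the methoxymethyl group, S2 and C1. C5 bears O6 and its trifluoromethyl group, and C1 bears C9 and its own trifluoromethyl group.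

On geometries from B3LYP-D3(BJ)/def2-SVP throughout: electronic energies in the gas phase, with barriers from the complex of the two partners. From the separated molecules this step's barrier at B3LYP-D3(BJ)/def2-SVP reads 1.3 kcal/mol; they first bind to a complex 8.6 kcal/mol below them, and from that complex the barriers here are counted. Keep basis-set superposition in mind: with a double-zeta basis, partners that sit close use each other's basis functions, so the complex and the saddle point both come out a few kcal/mol too low relative to the separated molecules. At B3LYP-D3(BJ)/def2-SVP this step's barrier is 9.9 kcal/mol, at B3LYP-D3(BJ)/def2-TZVP 14.8 kcal/mol: a move by +4.9 kcal/mol. That move has a median of +5.1 kcal/mol in its class (613 steps computed alike) and runs from +3.9 kcal/mol to +6.0 kcal/mol in eight of ten: this step lies inside that span. For a next step of this class computed alike: add the class's median to the barrier at B3LYP-D3(BJ)/def2-SVP and allow for 1.2 kcal/mol: in eight of ten or more of these steps the sum lay that near the barrier at B3LYP-D3(BJ)/def2-TZVP. On this step itself 9.9 kcal/mol with the median added gives 15.0 kcal/mol, 0.2 kcal/mol from the 14.8 kcal/mol at B3LYP-D3(BJ)/def2-TZVP: within that allowance; taken as it is, the barrier at B3LYP-D3(BJ)/def2-SVP misses that at B3LYP-D3(BJ)/def2-TZVP by 4.9 kcal/mol; this step is itself among the 613 steps counted.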